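Which bonds have to be made and broken, atom by atom, in `C1CCN([C:2]2=[CH:1][CH2:9]C[CH2:7]2)C1>>C1CCN([C:2]2=[CH:7]C[CH:9]=[CH:1]2)C1.[H][H]`? H7-H9 is the one new bond, and it joins two hydrogens that stand on different carbons in the reactant. H7-C7 and C9-H9 break. Three further bonds change inside the ring: C7-C2 rises to a double bond, C1-C9 rises to a double bond, and C2-C1 drops to a single bond.

What does the starting structure look like? The reactant, `C1=C(N2CCCC2)CCC1`, is a ring of five carbons with one double bond, and a pyrrolidine ring is attached to that double bond through its nitrogen. In the labelled drawing, `C1CCN([C:2]2=[CH:1][CH2:9]C[CH2:7]2)C1`, the double bond joins C2 and C1, and the nitrogen stands on C2. Going round the ring from there, one meets C2, C1, C9, an unlabelled methylene carbon and C7, and C7 closes back onto C2.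

Where do the two hydrogens come from? H9 is one of the two hydrogens on C9, and H7 is one of the two on C7. C9 and C7 share no bond: the unlabelled methylene carbon stands between them and keeps both of its hydrogens. C9 and C7 each retain one hydrogen, and the hydrogen on C1 stays in place.

What is left once both hydrogens have gone? The products are `[CH:9]1=[CH:1][C:2](N2CCCC2)=[CH:7]C1` and `[H][H]`. The carbon ring keeps its five atoms and now holds two double bonds. One double bond joins C7 and C2, the other joins C1 and C9, and the single bond between C2 and C1 links them. The nitrogen remains on C2, and the unlabelled carbon is the one ring carbon outside both double bonds.

How high is the saddle point through which H7 and H9 part from their carbons? Energies are electronic, at B3LYP-D3(BJ)/def2-SVP; the barrier is counted from the minimum at the reactant end of the path; each number in a solvent rests on single points at the gas-phase geometries and is set against the gas phase; 0.5 kcal/mol or less counts as about the same. In the calculation, the loss of H7 and H9 from the ring carries a barrier of 60.3 kcal/mol in the gas phase. With the conductor-like model, acetonitrile lowers the barrier by 0.9 kcal/mol; toluene lowers it by 0.5 kcal/mol: the second counts as about the same as in the gas phase. With SMD, acetonitrile lowers the barrier by 0.5 kcal/mol; toluene leaves it unchanged to the tenth of a kcal/mol: both count as about the same as in the gas phase. For each solvent the two continuum models, the conductor-like one and SMD, give barriers within 0.5 kcal/mol of each other.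

What happens to the charge on the atoms that react? Charges are IAO charges. The named atoms are the ring carbons C1, C2, C7 and C9 and the hydrogens H9 and H7; at them H7-H9 forms, H7-C7 and C9-H9 break, C7-C2 and C1-C9 rise to double bonds, and C2-C1 drops to a single bond. Signs aside, the named atoms bear 0.32 e less charge at the transition state than at the reactant end of the path. Take 100 steps computed alike whose named atoms bear over 0.10 e less charge, signs aside, at the transition state: acetonitrile in the conductor-like model lowers the barrier in 31 of them, leaves it about the same in 36 and raises it in 33; this step is among the 31 with the lower barrier; in SMD acetonitrile leaves this step's barrier about the same.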